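`FC[C:9]#[CH:4].Cl[B:2](Cl)[Cl:5]`

Study note, read straight off the drawing: the alkyne carbon C9 carries a fluoromethyl group, its partner C4 is the terminal carbon with one hydrogen, and boron B2 holds three chlorines, one of them labelled Cl5. The reaction as drawn is `FC[C:9]#[CH:4].Cl[B:2](Cl)[Cl:5]>>FC/[C:9](=[CH:4]/[B:2](Cl)Cl)[Cl:5]`. As drawn, from left to right, this step is a haloboration of an alkyne, boron and the halogen adding to one side over four centres.

The left side has two molecules: the terminal alkyne with its fluoromethyl group, `[CH:4]#[C:9]CF`, and boron trichloride, `Cl[B:2](Cl)[Cl:5]`. The right side has one molecule, the alkene `FC/[C:9]([Cl:5])=[CH:4]/[B:2](Cl)Cl`. New on the product side are the bonds C4-B2 and C9-Cl5, and the bond B2-Cl5 is gone. C4-C9 is drawn as a triple bond on the left and as a double bond on the right. In the product, C9 bears Cl5 beside the fluoromethyl group, and C4 bears boron, which is left with two chlorines. As drawn, B2 and Cl5 stand on the same side of the C4-C9 double bond.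

Everything here is at B3LYP-D3(BJ)/def2-SVP in the gas phase, the geometries and harmonic frequencies too; the class is one in which two molecules become one; the two reaction energies told here are taken between the separate, relaxed molecules of the two sides, as the product side's energy less the reactant side's. The correction of this step is +2.9 kcal/mol: its reaction energy is -26.2 kcal/mol in electronic energy and -23.3 kcal/mol with zero-point energy. The correction is a change in zero-point energy, the energy that every vibration keeps even at absolute zero: two molecules end as one, so free motion has turned into further vibrations, and the product side holds more zero-point energy. Whatever the class, over 22,029 computed steps in which two molecules become one, the largest with 28 non-hydrogen atoms, the corrections have their median at +4.5 kcal/mol; +3.4 kcal/mol to +5.6 kcal/mol holds four in five; where no class is known, add 4.5 kcal/mol to the electronic reaction energy and keep a margin of 1.1 kcal/mol. That margin comes from the classes counted, most of them cycloadditions, and holds less often outside them. In this one class 62 steps are counted: median correction +2.7 kcal/mol, four fifths of them between +2.4 kcal/mol and +3.1 kcal/mol; this step lies inside that range. The reaction energy with zero-point energy of a further step of this class is estimated by its electronic reaction energy plus 2.7 kcal/mol, the margin being 0.4 kcal/mol, as far as that range reaches from the median; both margins are on the correction between the two kinds of energy, neither on the level's own error. On this step, by the count of molecules alone, -26.2 kcal/mol plus 4.5 kcal/mol gives -21.7 kcal/mol, 1.6 kcal/mol from the computed -23.3 kcal/mol: outside the count's margin of 1.1 kcal/mol. The class's rule yields -26.2 kcal/mol plus 2.7 kcal/mol, that is -23.5 kcal/mol, and leaves 0.2 kcal/mol to the computed -23.3 kcal/mol: inside the class's margin of 0.4 kcal/mol; here the class's rule comes nearer.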